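Start with the drawing: in `C1CCC([c:8]2[n:5][n:9][cH:3][n:6][n:1]2)C1.CO[C:11]#[CH:4]>>CO[C:11]1=[CH:4][C@H:3]2[N:9]=[N:5][C@:8]1(C1CCCC1)[N:1]=[N:6]2`, C8 of the six-membered ring carries a cyclopentyl group and C3 carries a hydrogen, while on the alkyne C11 carries a methoxy group through its oxygen and C4 carries a hydrogen. What stands next to those two ring carbons? Nitrogen on both sides: C8 sits between N1 and N5, and C3 sits between N6 and N9.

As drawn, from left to right, this step is a Diels-Alder reaction of an azine with an alkyne.

What has to happen, then? Two bonds form, C3-C4 and C8-C11. Count the neighbours on the product side and you see it: C3 holds its hydrogen, C4, N6 and N9, and C8 holds the cyclopentyl group, C11, N1 and N5. The product is drawn with double bonds at N6-N1 and N9-N5, and with a double bond at C4-C11.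

The saddle point and the minima on both sides were optimised at B3LYP-D3(BJ)/def2-SVP, and every other level you meet in this case is a single point on those structures. Two questions are open for you. How high is the barrier at this one saddle point? And how far does that number differ from level to level?

Here the level is B3LYP-D3(BJ)/def2-SVP in the gas phase, energies are told in electronic energy and a barrier is measured from the separated molecules, save where something else is named. On that footing, the step has a barrier that comes to 12.8 kcal/mol in electronic energy above the separated molecules at B3LYP-D3(BJ)/def2-SVP in the gas phase. What do you get from B3LYP-D3(BJ)/6-31G(d)? That single point brings a barrier that comes to 11.9 kcal/mol in electronic energy above the separated molecules at B3LYP-D3(BJ)/6-31G(d)//B3LYP-D3(BJ)/def2-SVP in the gas phase. What about ωB97X-D/def2-SVP? You find a barrier that comes to 16.8 kcal/mol in electronic energy above the separated molecules at ωB97X-D/def2-SVP//B3LYP-D3(BJ)/def2-SVP in the gas phase. And with ωB97X-D/6-311+G(d,p)? Here the calculation arrives at a barrier that comes to 18.8 kcal/mol in electronic energy above the separated molecules at ωB97X-D/6-311+G(d,p)//B3LYP-D3(BJ)/def2-SVP in the gas phase.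

Now look at the step as a whole, the reactants against the product. For the product `COC1=C[C@H]2N=N[C@]1(C1CCCC1)N=N2`, the geometry's own level comes to a -49.2 kcal/mol reaction energy in electronic energy between the separate, relaxed molecules of the two sides at B3LYP-D3(BJ)/def2-SVP in the gas phase. The next single point, in the same order as before, brings a -51.5 kcal/mol reaction energy in electronic energy between the separate, relaxed molecules of the two sides at B3LYP-D3(BJ)/6-31G(d)//B3LYP-D3(BJ)/def2-SVP in the gas phase. The one after it brings a -51.8 kcal/mol reaction energy in electronic energy between the separate, relaxed molecules of the two sides at ωB97X-D/def2-SVP//B3LYP-D3(BJ)/def2-SVP in the gas phase. The last of them brings a -48.4 kcal/mol reaction energy in electronic energy between the separate, relaxed molecules of the two sides at ωB97X-D/6-311+G(d,p)//B3LYP-D3(BJ)/def2-SVP in the gas phase.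

Back to the barrier, then, and to your second question. How far does each single point stand from the geometry's own level? Take them in the same order. From B3LYP-D3(BJ)/def2-SVP to B3LYP-D3(BJ)/6-31G(d)//B3LYP-D3(BJ)/def2-SVP the barrier, counted from the separated molecules, moves by 0.9 kcal/mol: the two values count as about the same; both barriers are in electronic energy in the gas phase. And the next one? From B3LYP-D3(BJ)/def2-SVP to ωB97X-D/def2-SVP//B3LYP-D3(BJ)/def2-SVP the barrier, counted from the separated molecules, rises by 4.0 kcal/mol; both barriers are in electronic energy in the gas phase. And the last one? From B3LYP-D3(BJ)/def2-SVP to ωB97X-D/6-311+G(d,p)//B3LYP-D3(BJ)/def2-SVP the barrier, counted from the separated molecules, rises by 6.0 kcal/mol; both barriers are in electronic energy in the gas phase.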